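A: Take `C[C:11]1=[CH:3][CH2:5][CH:2]=[C:1](c2ccc(Cl)cc2)[CH2:8]1>>C[c:11]1[cH:3][cH:5][cH:2][c:1](-c2ccc(Cl)cc2)[cH:8]1.[H][H]`. The bonds to make and break are these: H5-H8 forms, H5-C5 breaks and C8-H8 breaks.

B: Where do H5 and H8 stand in the drawn reactant?

A: On the two methylene carbons of a six-membered ring. H5 stands on C5 and H8 stands on C8. Walk round the ring and you pass C11, C3, C5, C2, C1 and C8, then return to C11.

B: So C5 and C8 face each other across the ring?

A: Yes. One path between them runs through C3 and C11, the other through C2 and C1.

B: Where are the double bonds and the substituents?

A: The double bonds as drawn are C3-C11 and C1-C2. C11 carries the methyl group and C1 carries the chlorophenyl group. Neither substituent bond stands among the bonds that change.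

B: What does the ring become once H5 and H8 are gone?

A: A benzene ring, in `C[c:11]1[cH:3][cH:5][cH:2][c:1](-c2ccc(Cl)cc2)[cH:8]1`, with `[H][H]` as the second product. C5 and C8 each keep one hydrogen. C5-C3, C5-C2, C11-C8 and C8-C1 gain double-bond character, and C3-C11 and C1-C2 become ring bonds of the benzene ring. The methyl and chlorophenyl groups end up on C11 and C1, the two ring carbons joined to C8.

B: And H5 and H8 have no bond between them in the reactant, yet they leave as one molecule?

A: Yes, H5-H8 forms in the same step. How high is the barrier to that?

B: Energies are electronic, at B3LYP-D3(BJ)/def2-SVP; the barrier is counted from the minimum at the reactant end of the path; each number in a solvent rests on single points at the gas-phase geometries and is set against the gas phase; 0.5 kcal/mol or less counts as about the same. The calculation finds a barrier of 46.2 kcal/mol in the gas phase.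

A: Acetonitrile lowers the barrier by 0.3 kcal/mol in the conductor-like model and lowers it by 0.1 kcal/mol in SMD: both count as about the same as in the gas phase.

B: Toluene lowers the barrier by 0.2 kcal/mol in the conductor-like model and raises it by 0.2 kcal/mol in SMD: both count as about the same as in the gas phase.

A: Between the two solvents in the conductor-like model the barrier differs by 0.1 kcal/mol, which counts as about the same.

B: By charge is meant the IAO charge.

A: The named atoms are the six ring carbons C1, C2, C3, C5, C8 and C11 with the hydrogens H5 and H8, and at them H5-H8 forms, H5-C5 and C8-H8 break, and the six ring bonds change in bond order.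

B: At the transition state the named atoms bear 0.36 e less charge, signs aside, than at the reactant end of the path.

A: Take 100 steps computed alike whose named atoms bear over 0.10 e less charge, signs aside, at the transition state: acetonitrile in the conductor-like model lowers the barrier in 31 of them, leaves it about the same in 35 and raises it in 34; this step is among the 35 with about the same barrier; in SMD acetonitrile leaves this step's barrier about the same.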